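The first thought on seeing the structures goes to a conjugated chain of four carbons meeting a carbon-oxygen double bond: `C/[CH:7]=[CH:9]/[CH:8]=[CH:4]/c1ccccc1.FC(F)[CH:3]=[O:6]>>C[C@H:7]1[CH:9]=[CH:8][C@@H:4](c2ccccc2)[O:6][C@H:3]1C(F)F`. As drawn, from left to right, this step is a hetero-Diels-Alder reaction of a diene with a heterodienophile. Partner A is `C/[CH:7]=[CH:9]/[CH:8]=[CH:4]/c1ccccc1`, which bears C4, C7, C8 and C9, and partner B is `[O:6]=[CH:3]C(F)F`, which bears C3 and O6. C7 carries the methyl group, C4 the phenyl group and C3 the difluoromethyl group. C7-C3 forms, C4-O6 forms, and a drawn ring of six atoms closes through O6. In the same step C9-C8 rises to a double bond, while C7-C9, C8-C4 and C3-O6 each drop to a single bond.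

The forecaster thought that partner A would be moderately electron-rich, with an alkyl group on C7 and a phenyl group on C4. The forecaster reasoned that the difluoromethyl group would make partner B strongly electron-poor. The filled pi system of partner A was thought to feed the empty pi orbital of the carbonyl group, whose largest lobe should sit on C3. The forecaster inferred that C7-C3 would be much more developed at the transition state than C4-O6. C7-C3 was expected at a distance typical of an advanced sigma bond that is still incomplete, and C4-O6 was expected at a considerably longer distance. The forecaster argued that partner A would have to pay for adopting the cisoid shape. It reasoned that the carbonyl pi bond would be only moderately activated without a catalyst, and that these two facts would fix the height of the barrier. The forecaster concluded that the transition state would lie in the central region of the path, with one bond advanced and the other just begun.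

The calculation locates the saddle point, which comes with a single imaginary frequency of 500i cm-1. This transition state is endo, and its reacting atoms form a ring of six atoms. What are the distances at the two new bonds? The carbon-carbon contact stands at C7-C3 at 1.96 Å at the transition state, and the forecast of 2.05 Å for C7-C3 proved 0.09 Å too long, which counts as a hit. Across the ring, the carbon-oxygen contact stands at C4-O6 at 2.16 Å. The forecast of 2.55 Å for C4-O6 proved 0.39 Å too long. In the finished ring the path closes with C7-C3 at 1.54 Å at the product end of the path and C4-O6 at 1.43 Å.

How far have the bonds come at the saddle point? Charges are IAO charges and bond orders are Wiberg bond orders in the IAO basis, at B3LYP-D3(BJ)/def2-SVP. The new bonds show a bond order of 0.51 for C7-C3 at the transition state and a bond order of 0.27 for C4-O6. Within the chain of partner A the same structure has a bond order of 1.45 for C9-C8, a bond order of 1.33 for C7-C9 and a bond order of 1.42 for C8-C4. The carbonyl group of partner B stands at a bond order of 1.43 for C3-O6. C7-C3 has covered 51% of the way to its product bond order, and C4-O6 has covered 28% of the way to its product bond order. On average the two forming bonds stand at 39% of their change in bond order, and the structure has a synchronicity of 0.70 at the transition state. The blind forecast that the transition state would be central does not hold: the saddle point is early. The path has a single stage. Along the path C7-C3 changes before C4-O6. In the motion across the saddle point, of the stretching of the two forming bonds in the imaginary mode, C7-C3 makes up 81%.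

Charge also crosses between the two molecules. Partner A has given up 0.32 e of charge at the transition state, and partner B has taken up 0.32 e of charge at the transition state. At the oxygen end the path opens with a charge of -0.35 e on O6 at the reactant end of the path and arrives at a charge of -0.48 e on O6 at the transition state.

The energies come next, and what follows is electronic energy at ωB97M-V/def2-TZVP on geometries from B3LYP-D3(BJ)/def2-SVP in the gas phase, with each barrier counted from the separated molecules, wherever nothing else is named. Among the frontier orbitals stand the HOMO of partner A at -5.6 eV at B3LYP-D3(BJ)/def2-SVP and the LUMO of partner A at -1.5 eV at B3LYP-D3(BJ)/def2-SVP. The matching pair of the other molecule is the HOMO of partner B at -7.8 eV at B3LYP-D3(BJ)/def2-SVP and the LUMO of partner B at -1.9 eV at B3LYP-D3(BJ)/def2-SVP. Between the two molecules, the gap from the HOMO of partner B to the LUMO of partner A at B3LYP-D3(BJ)/def2-SVP, 6.3 eV, is larger than the gap from the HOMO of partner A to the LUMO of partner B at B3LYP-D3(BJ)/def2-SVP, 3.8 eV.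

What does each partner pay to reach the saddle point? The electronic distortion energy of partner B at B3LYP-D3(BJ)/def2-SVP in the gas phase, 18.3 kcal/mol, is smaller than that of partner A, 24.8 kcal/mol. Set against that cost is an electronic interaction energy of -31.0 kcal/mol between the two distorted partners at the transition state at B3LYP-D3(BJ)/def2-SVP in the gas phase. Over the whole step the calculation arrives at a -30.1 kcal/mol reaction energy at ωB97M-V/def2-TZVP//B3LYP-D3(BJ)/def2-SVP in the gas phase, in electronic energy, between the separate, relaxed molecules of the two sides.

How high is the barrier itself? On the geometries optimised at B3LYP-D3(BJ)/def2-SVP, the saddle point's and those of the minima on both sides, the barrier in electronic energy above the separated molecules in the gas phase comes to 12.0 kcal/mol at B3LYP-D3(BJ)/def2-SVP, 14.4 kcal/mol at M06-2X/6-31G(d), 10.4 kcal/mol at PBE0-D3(BJ)/def2-SVP, 14.5 kcal/mol at PBE0-D3(BJ)/def2-TZVP and 17.8 kcal/mol at ωB97M-V/def2-TZVP. The blind forecast of 22.0 kcal/mol for the barrier in electronic energy above the separated molecules at ωB97M-V/def2-TZVP//B3LYP-D3(BJ)/def2-SVP in the gas phase proved 4.2 kcal/mol too high.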